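For the step `COC(=O)[C:2](/[CH:9]=[N:3]/C1CCCC1)=[N+:7]=[N-:6]>>COC(=O)[c:2]1[cH:9][n:3](C2CCCC2)[n:6][n:7]1`, which bonds change between which atoms, and what barrier does the calculation assign to it? C2 of the reactant carries the methyl ester group and is also the carbon of the diazo group, bound to N7, with N6 at the end of that group. The third neighbour of C2 is C9, a carbon with one hydrogen, joined by a double bond to the imine nitrogen N3. N3 carries the cyclopentyl group. N7 bears the formal positive charge and N6 the formal negative charge, and the molecule as a whole is neutral. The step drawn here, read from left to right, is a ring closure of an alpha-diazoimine to a 1,2,3-triazole.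

Reactant and product hold the same atoms, so nothing enters or leaves. The open chain to be closed runs N3, C9, C2, N7, N6, and its two ends are N3 and N6. In the reactant N3 has two neighbours, C9 and the cyclopentyl carbon, and N6 has one, N7. The new bond is N3-N6, which forms between the imine nitrogen and the end nitrogen of the diazo group. Written with alternating bonds, the ring has N3-C9 as a single bond, so N3-C9 drops to a single bond, as does C2-N7, and C9-C2 gains double-bond character. N7-N6 stands in the diazo group on the left and in the ring on the right. The ester and cyclopentyl groups take no part in the bond changes as drawn. What is new in the product is a five-membered ring of C2, C9, N3, N6 and N7, free of formal charges: C2 bears the ester group, C9 its hydrogen, N3 the cyclopentyl group, and N6 and N7 bear no substituent.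

Barriers from the reactant at its lowest located minimum, in electronic energy, in the gas phase, on geometries optimised at B3LYP-D3(BJ)/def2-SVP. The barrier of this step: 11.2 kcal/mol at M06-2X/def2-TZVP; 9.0 kcal/mol at ωB97M-V/def2-TZVP; the move, -2.2 kcal/mol. In its class, 65 steps computed alike, the same change comes to -2.4 kcal/mol in the median and to between -3.0 kcal/mol and -1.9 kcal/mol in eight of ten: this step lies inside that span. A next step of this class computed alike: its barrier at M06-2X/def2-TZVP plus the class's median, give or take 0.6 kcal/mol, is what to expect at ωB97M-V/def2-TZVP: it held in eight of ten or more of these steps. For this step the sum is 8.8 kcal/mol and the barrier at ωB97M-V/def2-TZVP 9.0 kcal/mol: 0.2 kcal/mol apart, within the allowance; without the median added the miss is 2.2 kcal/mol; this step is one of the 65 steps counted.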